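`Fc1ccc([C:6]#[N+:2][CH2-:5])cc1.COC(=O)OC[C:4]#[CH:7]`

Two bonds to make, C6-C7 and C5-C4, both read off `Fc1ccc([C:6]#[N+:2][CH2-:5])cc1.COC(=O)OC[C:4]#[CH:7]>>COC(=O)OC[C:4]1=[CH:7][C:6](c2ccc(F)cc2)=[N:2][CH2:5]1`. As drawn, from left to right, this step is a 1,3-dipolar cycloaddition of a nitrile ylide to an alkyne.

The ylide is a chain of three atoms: C6, N2, C5. C6 carries a para-fluorophenyl ring and is triply bonded to N2, which bears the formal positive charge. C5 is a methylene end and bears the formal negative charge. The other molecule is a propargyl methyl carbonate. C7 is the terminal alkyne carbon and carries one hydrogen. C4 carries a methylene group whose oxygen leads into the carbonate, and the carbonate ends in a methyl group.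

On the right stands one neutral molecule, with a five-membered ring made of C4, C7, C6, N2 and C5. C6-C7 is a new bond, between the aryl-bearing carbon of the ylide and the terminal alkyne carbon. C5-C4 is a new bond, between the methylene end and the substituted alkyne carbon. No bond breaks as drawn. C7-C4, a triple bond on the left, is a ring double bond on the right. The carbon-nitrogen triple bond of the ylide is a carbon-nitrogen double bond in the ring. N2 and C5 carry no formal charge in the product.

Only the level of the energy changes: the geometries are those of B3LYP-D3(BJ)/def2-SVP; each reaction energy is taken between the separate, relaxed molecules of the two sides; electronic energies in the gas phase are used throughout. This step's reaction energy reads -89.5 kcal/mol at B3LYP/def2-SVP and -96.6 kcal/mol at B3LYP-D3(BJ)/def2-SVP: a shift of -7.1 kcal/mol. For this class (296 counted steps), the shift has a median of -7.3 kcal/mol, eight of ten from -9.4 kcal/mol to -5.8 kcal/mol; this step, one of those counted, lies inside that span. Given a further step of the class, the estimate of the reaction energy at B3LYP-D3(BJ)/def2-SVP is the value at B3LYP/def2-SVP less 7.3 kcal/mol, give or take 2.1 kcal/mol, that span's farthest reach from its median; the margin tells how well the one level can stand in for the other in this class, not how accurate either is. Worked on this step, -89.5 kcal/mol less 7.3 kcal/mol makes -96.8 kcal/mol, where B3LYP-D3(BJ)/def2-SVP gives -96.6 kcal/mol; 0.2 kcal/mol apart, inside the margin.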